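`[OH+]=C([CH:1]=[CH2:8])/[CH:3]=[CH:7]/C(F)(F)F`

C8-C7 has to form, and that is the one new bond of this step. C8-C1 drops to a single bond, C3-C7 drops to a single bond, the carbon-oxygen bond drops to a single bond, and the bond from the oxygen-bearing carbon to C3 rises to a double bond. In `[OH+]=C([CH:1]=[CH2:8])/[CH:3]=[CH:7]/C(F)(F)F` the carbon bearing the oxygen holds two arms: one ends in the methylene end C8, the other in C7, which carries the trifluoromethyl group. The positive charge is drawn on the oxygen. Joining the two arm ends closes the five-membered ring of `OC1=[CH:3][C@@H:7](C(F)(F)F)[CH2:8][CH+:1]1`, where the charge is drawn on C1.

Where were the structures found? The saddle point and the minima on both sides were optimised at B3LYP-D3(BJ)/def2-SVP, and every other level here is a single point on those geometries. That leaves two things open: how high the saddle point stands, and how far the number differs from level to level.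

How high is the saddle point at the geometry's own level? The level is B3LYP-D3(BJ)/def2-SVP in the gas phase and the energies are given in electronic energy, unless something else is named; a barrier is counted from the reactant at its lowest located minimum. Closing the ring from `C=CC(=[OH+])/C=C/C(F)(F)F` meets a 21.7 kcal/mol barrier in electronic energy above the reactant at its lowest located minimum at B3LYP-D3(BJ)/def2-SVP in the gas phase. And the other side of the saddle point? The step as a whole comes with a reaction energy in electronic energy between the separate, relaxed molecules of the two sides at B3LYP-D3(BJ)/def2-SVP in the gas phase that comes to -1.3 kcal/mol.

Which barrier comes from the level that keeps the basis set of the optimisation and has another functional? The single points there show a 21.3 kcal/mol barrier in electronic energy above the reactant at its lowest located minimum at ωB97X-D/def2-SVP//B3LYP-D3(BJ)/def2-SVP in the gas phase. Going from B3LYP-D3(BJ)/def2-SVP to ωB97X-D/def2-SVP//B3LYP-D3(BJ)/def2-SVP, in electronic energy in the gas phase, moves the barrier, counted from the reactant at its lowest located minimum, by 0.4 kcal/mol, which counts as about the same. For the ring closure, the same single points yield a reaction energy in electronic energy between the separate, relaxed molecules of the two sides at ωB97X-D/def2-SVP//B3LYP-D3(BJ)/def2-SVP in the gas phase that comes to -5.6 kcal/mol.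

What remains is the level with another functional and another basis set as well. Its single points on those geometries show a 20.3 kcal/mol barrier in electronic energy above the reactant at its lowest located minimum at ωB97M-V/def2-TZVP//B3LYP-D3(BJ)/def2-SVP in the gas phase. Going from B3LYP-D3(BJ)/def2-SVP to ωB97M-V/def2-TZVP//B3LYP-D3(BJ)/def2-SVP, in electronic energy in the gas phase, lowers the barrier, counted from the reactant at its lowest located minimum, by 1.4 kcal/mol. For the ring closure, these single points yield a reaction energy in electronic energy between the separate, relaxed molecules of the two sides at ωB97M-V/def2-TZVP//B3LYP-D3(BJ)/def2-SVP in the gas phase that comes to -4.1 kcal/mol.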